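We put the step on the board, `N#Cc1cccc([C@H:6]2[CH:3]=[CH:7][S:2]2)c1>>N#Cc1cccc(/[CH:6]=[CH:3]/[CH:7]=[S:2])c1`, and start with what sits on the reacting atoms. C6 carries a hydrogen and a benzene ring, and that ring has a cyano group meta to C6. C3 and C7 each carry one hydrogen. S2 has no substituent. The ring in the reactant has four members, one of them sulfur. As drawn, from left to right, this step is a four-electron ring opening of a 2H-thiete.

Reading across the arrow, S2-C6 breaks. S2-C7 rises to a double bond, C7-C3 drops to a single bond, and C3-C6 rises to a double bond. The product, `N#Cc1cccc(/C=C/C=S)c1`, is an open chain with the benzene ring at one end and sulfur at the other.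

So we have some questions to put up. How high is the saddle point between these two structures? From where do we count it? How much does the number depend on the level we choose? And where does the step end, relative to where it began?

For what we write on the board, unless something else is named, an energy here is an electronic energy at ωB97M-V/def2-TZVP on geometries from B3LYP-D3(BJ)/def2-SVP in the gas phase and a barrier is counted from the reactant at its lowest located minimum. On that footing the ring opening has a barrier of 23.5 kcal/mol at ωB97M-V/def2-TZVP//B3LYP-D3(BJ)/def2-SVP in the gas phase, in electronic energy, above the reactant at its lowest located minimum.

The path has its own beginning, and the minimum at its reactant end is a starting point in its own right. What does the count give from there? The calculation arrives at a barrier of 23.5 kcal/mol at ωB97M-V/def2-TZVP//B3LYP-D3(BJ)/def2-SVP in the gas phase, in electronic energy, above the minimum at the reactant end of the path.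

Now we hold the geometries still and change the method. On the geometries optimised at B3LYP-D3(BJ)/def2-SVP, the saddle point's and those of the minima on both sides, the barrier in electronic energy above the reactant at its lowest located minimum in the gas phase comes to 16.0 kcal/mol at B3LYP-D3(BJ)/def2-SVP, 15.8 kcal/mol at B3LYP-D3(BJ)/def2-TZVP, 23.0 kcal/mol at ωB97X-D/def2-TZVP and 23.5 kcal/mol at ωB97M-V/def2-TZVP.

What happens to the number when we stay with the functional and change only the basis set? Set against B3LYP-D3(BJ)/def2-SVP, B3LYP-D3(BJ)/def2-TZVP//B3LYP-D3(BJ)/def2-SVP moves the barrier, counted from the reactant at its lowest located minimum, by 0.2 kcal/mol: the two values count as about the same; both barriers are in electronic energy in the gas phase.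

And when the functional changes as well? Set against B3LYP-D3(BJ)/def2-SVP, ωB97X-D/def2-TZVP//B3LYP-D3(BJ)/def2-SVP raises the barrier, counted from the reactant at its lowest located minimum, by 7.0 kcal/mol; both barriers are in electronic energy in the gas phase.

That leaves the far end of the path. The step ends with a reaction energy of -4.1 kcal/mol at ωB97M-V/def2-TZVP//B3LYP-D3(BJ)/def2-SVP in the gas phase, in electronic energy, between the minima at the two ends of the path. The calculation also returns a reaction energy of -11.9 kcal/mol at B3LYP-D3(BJ)/def2-SVP in the gas phase, in electronic energy, between the minima at the two ends of the path.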